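In the reaction `C(/c1cc(c([c:5]c1)N(C(c1oc(C#N)cc1)=O)C[CH:2]=[CH2:9])N1CCC(C)CC1)=C\C(O)=O>>c1cc(oc1C#N)C(=O)N1c2c(N3CCC(CC3)C)cc(c[c:5]2[C@@H:2]([CH2:9])C1)/C=C/C(O)=O`, the radical carbon C5 of the benzene ring stands next to the ring carbon that carries the amide nitrogen. This nitrogen bears an allyl group, in which a methylene links it to C2, and C2 is double-bonded to the terminal carbon C9. The same nitrogen bears a carbonyl group joined to a furan ring with a cyano group. The ring carbon on its other side carries the nitrogen of a methylpiperidine ring. The bond C2-C5 forms, and C9-C2 drops to a single bond. In the product C9 carries the unpaired electron. The change drawn is a closure of a five-membered ring by an aryl radical at an allyl group.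

The forecaster reasoned that an aryl radical would be very reactive. The forecaster argued that exchanging a weak pi bond for a strong carbon-carbon sigma bond would release much energy. From these points one would expect an early transition state with a low barrier and a long forming bond. The forecaster judged that the amide tether would add some cost.

The reactant shows C9-C2 of length 1.32 Å at the start of the path. The transition state has a C9-C2 separation of 1.35 Å at the transition state and C2-C5 measuring 2.30 Å at the saddle. The guess of 2.30 Å for C2-C5 was right to the printed digit. The optimised product has C2-C5 at 1.52 Å at the end of the path and C9-C2 measuring 1.48 Å at the end of the path.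

The energies and coordinates were computed with the neural network potential OrbMol v2. Barriers start from the minimum on the reactant side, in gas-phase electronic energy. The calculation finds a barrier that comes to 3.3 kcal/mol. The blind forecast of 6.0 kcal/mol for the barrier ended up 2.7 kcal/mol too high. The energy balance of the step is a -32.7 kcal/mol reaction energy from the first minimum to the last. The path was followed from one starting conformer. The potential approximates ωB97M-V in def2-TZVPD.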